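What could the forecaster see, and what stayed hidden? It could see which bonds change, and it could see no length, charge or energy of the calculation. What it had in front of it was the step as drawn, `COC(OC)[C:10](C)=[CH2:9].C[C:6](=[O:7])[O:1][OH:3]>>COC(OC)[C@:10]1(C)[CH2:9][O:3]1.C[C:6]([OH:7])=[O:1]`. The step drawn here, read from left to right, is an epoxidation of an alkene by a peracid (the Prilezhaev reaction). Partner A is `[CH2:9]=[C:10](C)C(OC)OC`, which bears C9 and C10, and partner B is `C[C:6](=[O:7])[O:1][OH:3]`, which bears O1, O3, C6, O7 and H3.

Start with what anyone can read off the drawing. C10 carries a methyl group and a carbon with two methoxy groups, while C9 is a bare methylene end. O3 bears H3 and is joined to O1, and O1 is joined to C6, which also holds the carbonyl oxygen O7. C9-O3, C10-O3 and H3-O7 form; O3-H3 and O3-O1 break.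

Everything beyond that had to be inferred. The forecaster reasoned that the groups on C10 would hold O3 at a distance. It expected C10-O3 to be the longer of the two forming carbon-oxygen bonds. The forecaster expected the hydrogen transfer to lag behind the delivery of oxygen. It reasoned that H3 would still be essentially bonded to O3 at the saddle point. The forecaster concluded that the transition state should lie early. It reasoned that the oxygen-oxygen bond would be stretched but unbroken, and it expected the carbon-oxygen bonds to be still long. For the height of the climb, the forecaster reasoned that the methyl group on C10 would push electron density into the double bond and lower the barrier. It thought that the two methoxy oxygens would make their carbon mildly withdrawing, and it expected this to cancel part of that gain.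

Each of these claims needs its own number. The first thing to establish is what kind of path this is. The saddle point has a single imaginary frequency of 420i cm-1, and the path runs in one stage.

How close has O3 come to the two carbons? The optimised structure has C9-O3 at 2.05 Å at the transition state, beside C10-O3 at 2.08 Å. The forecast of 2.25 Å for C10-O3 came out 0.17 Å too long. For scale, the path ends with C9-O3 at 1.43 Å at the product end of the path and C10-O3 at 1.44 Å.

What has the hydrogen done by then? Its old bond shows O3-H3 at 0.99 Å at the reactant end of the path and then O3-H3 at 1.01 Å at the transition state. The bond that H3 must form is the next thing to ask about, and the saddle point has H3-O7 at 1.66 Å. The forecast of 1.45 Å for H3-O7 came out 0.21 Å too short.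

The oxygen-oxygen bond remains to be measured, and the calculation has O3-O1 at 1.43 Å at the reactant end of the path and then O3-O1 at 1.85 Å at the transition state.

Lengths alone leave open how far each bond has come, and that needs a common measure. For this, the bond orders are of Wiberg's kind, in the IAO basis and the charges are IAO charges, at B3LYP-D3(BJ)/def2-SVP. C9-O3 has covered 36% of the way to its product bond order at the transition state, and C10-O3 has covered 30% of the way to its product bond order. O3-O1 has covered 48% of the way to its product bond order. For the hydrogen, H3-O7 has covered 13% of the way to its product bond order, and O3-H3 has covered 9% of the way to its product bond order. On average the several forming and breaking bonds stand at 27% of their change in bond order. The blind forecast that the transition state would be early holds: the saddle point is early.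

In what sequence do the bonds move? Along the path H3-O7 and O3-H3 change together, and along the path O3-O1 changes before H3-O7.

Does charge pass between the molecules on the way up? Partner A has given up 0.35 e of charge at the transition state, and partner B has taken up 0.35 e of charge at the transition state. On the orbital side, the gap from the HOMO of partner A to the LUMO of partner B at B3LYP-D3(BJ)/def2-SVP, 6.6 eV, is smaller than the gap from the HOMO of partner B to the LUMO of partner A at B3LYP-D3(BJ)/def2-SVP, 8.0 eV.

That leaves the energy. Unless something else is named, an energy here is an electronic energy with zero-point energy at ωB97M-V/def2-TZVP on geometries from B3LYP-D3(BJ)/def2-SVP in the gas phase and a barrier is counted from the separated molecules. Across the whole step the calculation gives a -49.2 kcal/mol reaction energy at ωB97M-V/def2-TZVP//B3LYP-D3(BJ)/def2-SVP in the gas phase, in electronic energy with zero-point energy, between the separate, relaxed molecules of the two sides. The climb to the saddle point comes out as a 21.1 kcal/mol barrier at ωB97M-V/def2-TZVP//B3LYP-D3(BJ)/def2-SVP in the gas phase, in electronic energy with zero-point energy, above the separated molecules. The blind forecast of 13.5 kcal/mol for the barrier in electronic energy with zero-point energy above the separated molecules at ωB97M-V/def2-TZVP//B3LYP-D3(BJ)/def2-SVP in the gas phase came out 7.6 kcal/mol too low.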